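`c1cncc(C/[C:1](=[O+:8]/[O-:7])[CH2:3]c2cccnc2)c1`

H3-O7 forms and H3-C3 breaks in the reaction `c1cncc(C/[C:1](=[O+:8]/[O-:7])[CH2:3]c2cccnc2)c1>>c1cncc(C/[C:1]([O:8][OH:7])=[CH:3]/c2cccnc2)c1`. The step drawn here, read from left to right, is a 1,4-shift of a hydrogen from the syn alkyl group of a carbonyl oxide to its end oxygen. The reactant is a carbonyl oxide. C1 carries a double bond to O8, O8 carries a formal positive charge, and O7, bonded to O8 alone, carries a formal negative charge. Besides O8, C1 bears two carbon groups, and as drawn both are pyridylmethyl groups: each consists of a methylene carbon joined to a pyridine ring. In each of these six-membered rings, one ring carbon stands between the point of attachment and the nitrogen. One of the two methylene carbons is C3, which holds H3, a second hydrogen and a pyridine ring. The other methylene carbon has no label, and its group stands on C1 unchanged at both ends of the step. The migrating hydrogen is H3. The chain of atoms that carries it runs from C3 through C1 and O8 to O7. H3-O7 forms at the end oxygen, which stays bonded to O8, and O8 stays bonded to C1. The product therefore carries a hydroperoxide group on C1. In the same step, C3-C1 rises to a double bond and C1-O8 drops to a single bond. The formal charges on O7 and O8 are gone in the drawn product, which is a neutral structure with no separated charges. C1 is now an alkene carbon bearing the hydroperoxide group and the unchanged pyridylmethyl group. C3 is the other alkene carbon, bearing one hydrogen and its pyridine ring, with the ring bonded directly to that carbon. The two pyridine rings keep their drawn bonds throughout the step. Reactant and product contain the same atoms, so the two structures are isomers. A bond's progress is the share made of its change in Wiberg bond order from end to end of the path; the energies, electronic, in the gas phase, at B3LYP-D3(BJ)/def2-SVP, count from the minimum at the reactant end of the path. The barrier comes to 19.7 kcal/mol, the reaction energy to -12.4 kcal/mol. The saddle point in numbers: H3-O7 1.33 Å (bond order 0.39) and H3-C3 1.37 Å (bond order 0.47). On the mean the two forming and breaking bonds have come 46% of their way at the saddle point; the 54 steps of its class computed alike show a median of 44%, eight of ten between 42% and 48%: this step lies inside that span. Up to a reaction energy of -17.3 kcal/mol, their median, these steps make up the more downhill half, with saddle points at a median of 43%; the other half at 46%: 3 points apart, the more downhill half the less far along, but step by step the tie is weak (a correlation of +0.27 between reaction energy and progress; under +0.50): in this class the two halves do not part clearly; this step is of the less downhill half. Three classes, computed alike and ordered by their median reaction energies, each with that median and, behind it, the median of how far the bonds have come at its saddle points: 88 steps of the kind an allylboration of an aldehyde: -35.9 kcal/mol, 38%; this step's own class, 54 steps: -17.3 kcal/mol, 44%; 56 steps of the kind a 1,2-shift of silicon from carbon to oxygen in an acylsilane: +31.7 kcal/mol, 53%. In this step's class the bonds have come within 4 points of the class's median in eight of ten or more of the steps: so much to allow for on a next step of the class.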